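The forecaster had the structures and the list of changing bonds in front of it, and not one number of the calculation. This is what it could see: `[C@H]1(CO[c:9]2cnc[c:4](-c3cccnc3)[cH:1]2)N(CCC1)C.[CH3:5]>>c1(cnccc1)[C:4]1[C@H:1]([CH3:5])[C:9](OC[C@H]2N(CCC2)C)=CN=C1`. The step is an addition of a small carbon radical to a ring carbon of a six-membered aromatic ring.

The drawing can be read without any computer. The substrate has a six-membered ring with one ring nitrogen, and C1 in that ring carries a hydrogen between C4 and C9. C4 bears a second six-membered ring with one nitrogen. C9 bears an oxygen, and a methylene group links that oxygen to a five-membered ring with a methylated nitrogen. C5 is the carbon of the methyl radical. The one new bond is C1-C5, and nothing breaks. C4-C1 and C9-C1 each drop to a single bond, and the drawn product has its radical centre on C4.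

What could the structures alone leave open? Two things have to be known: how high the barrier stands, and how long C1-C5 is at the saddle point.

The forecaster reasoned from the electronic barrier that methyl additions to simple aromatic rings should have. It thought the group on C4 should lower that barrier slightly by spreading the developing spin. The forecaster assumed the ring nitrogen should help a little, and it judged that the alkoxy group on C9 should add a small further stabilization. The forecaster argued that two molecules becoming one should add a large entropy penalty, and that soft modes should offset part of it. The forecaster expected C1-C5 to be long at the transition state because an addition that releases energy should have an early one.

What do the figures below rest on? Values are gas-phase free energy (Grimme's treatment of low modes, 1 atm and 298 K), measured from the separated molecules. Both geometries and energies come from OrbMol v2 (a neural network potential).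

How high is the step? The calculation puts it at a barrier of 17.4 kcal/mol. The blind forecast of 18.0 kcal/mol for the barrier was 0.6 kcal/mol too high. The path began from one initial conformer.

And what separates the two sides? Here the answer is a reaction energy that comes to -6.8 kcal/mol between the separated, relaxed molecules of both sides.

What has to be asked of the ring around C1? The optimised geometries show a C4-C1 separation of 1.38 Å in the path's first minimum and C9-C1 at 1.39 Å at the reactant end of the path. Beside these stand C4-C1 at 1.41 Å in the transition structure and C9-C1 at 1.41 Å in the transition structure. Then come C4-C1 at 1.50 Å at the product end of the path and C9-C1 at 1.49 Å at the product end of the path.

That leaves the new bond, the one length the forecaster named. The computed structures have C1-C5 at 1.54 Å at the product end of the path and C1-C5 at 2.21 Å at the transition state. The guess of 2.27 Å for C1-C5 came out 0.06 Å too long. The potential approximates ωB97M-V/def2-TZVPD. The energy of the separated reactants was raised by four tenths of a kcal/mol, a correction fitted to DFT on steps of this kind.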